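`N#C/[CH:1]=[CH:5]\[CH:9]=[CH2:2].O=C[CH:4]=[CH2:7]`

Student: If a paper quotes one barrier for this cycloaddition, how much does that number depend on the level it was taken at?

Tutor: Begin with the ring of six reacting atoms at the saddle point: C1, C5, C9, C2, C7 and C4. Four of them come from the diene `N#C/[CH:1]=[CH:5]\[CH:9]=[CH2:2]`, which carries a cyano group on C1 and reacts in its s-cis shape. The other two come from the dienophile `O=C[CH:4]=[CH2:7]`, where the aldehyde group stands on C4 and C7 is a methylene end. Read the changes off the drawn structures. C2-C7 forms and C1-C4 forms, so a cyclohexene closes. C2-C9 drops to a single bond, C5-C1 drops to a single bond, and C7-C4 drops to a single bond. C9-C5 rises to a double bond. The product is `N#C[C@H:1]1[CH:5]=[CH:9][CH2:2][CH2:7][C@@H:4]1C=O`, with the cyano group and the aldehyde group on neighbouring ring carbons, and the approach is endo.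

The saddle point and the minima on both sides were optimised at B3LYP-D3(BJ)/def2-SVP; every other level named below is a single point on those structures. Before any energy, the convention: barriers are counted from the separated molecules; unless something else is named they are given in electronic energy, in the gas phase, at B3LYP-D3(BJ)/def2-SVP.

What is open, then? What happens to the barrier if the same basis set is kept and the level is exchanged for its neighbour by name? What happens if the basis set alone is exchanged? And what if both parts of the name are different?

Take the shifts one at a time, always starting from the geometry's own level. For the neighbour with the same basis set, in electronic energy in the gas phase, the change from B3LYP-D3(BJ)/def2-SVP to B3LYP/def2-SVP//B3LYP-D3(BJ)/def2-SVP raises the barrier, counted from the separated molecules, by 9.8 kcal/mol. For the other basis set, in electronic energy in the gas phase, the change from B3LYP-D3(BJ)/def2-SVP to B3LYP-D3(BJ)/def2-TZVP//B3LYP-D3(BJ)/def2-SVP raises the barrier, counted from the separated molecules, by 4.3 kcal/mol. For the last name on our list, in electronic energy in the gas phase, the change from B3LYP-D3(BJ)/def2-SVP to ωB97X-D/def2-TZVP//B3LYP-D3(BJ)/def2-SVP raises the barrier, counted from the separated molecules, by 8.0 kcal/mol.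

Now the heights themselves, in the same order. The starting value is a barrier in electronic energy above the separated molecules at B3LYP-D3(BJ)/def2-SVP in the gas phase that comes to 11.0 kcal/mol. Next to it stands a barrier in electronic energy above the separated molecules at B3LYP/def2-SVP//B3LYP-D3(BJ)/def2-SVP in the gas phase that comes to 20.8 kcal/mol. Then comes a barrier in electronic energy above the separated molecules at B3LYP-D3(BJ)/def2-TZVP//B3LYP-D3(BJ)/def2-SVP in the gas phase that comes to 15.3 kcal/mol. The fourth entry is a barrier in electronic energy above the separated molecules at ωB97X-D/def2-TZVP//B3LYP-D3(BJ)/def2-SVP in the gas phase that comes to 19.0 kcal/mol.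

The energy of the whole reaction deserves the same care, so ask of it the same thing: what does each level make of it? At the geometry's own level the calculation finds a reaction energy in electronic energy between the separate, relaxed molecules of the two sides at B3LYP-D3(BJ)/def2-SVP in the gas phase that comes to -39.6 kcal/mol. Beside it stands a reaction energy in electronic energy between the separate, relaxed molecules of the two sides at B3LYP/def2-SVP//B3LYP-D3(BJ)/def2-SVP in the gas phase that comes to -31.4 kcal/mol. The third value is a reaction energy in electronic energy between the separate, relaxed molecules of the two sides at B3LYP-D3(BJ)/def2-TZVP//B3LYP-D3(BJ)/def2-SVP in the gas phase that comes to -31.8 kcal/mol. The list closes with a reaction energy in electronic energy between the separate, relaxed molecules of the two sides at ωB97X-D/def2-TZVP//B3LYP-D3(BJ)/def2-SVP in the gas phase that comes to -41.0 kcal/mol.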